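The bonds to make and break can be read off the drawing: `CCO[C:8](=[CH2:4])[CH2:5][S:7][C:3]#[N:9]>>CCO[C:8]([CH2:4][N:9]=[C:3]=[S:7])=[CH2:5]`. N9-C4 is the new bond, and S7-C5 is lost. The step drawn here, read from left to right, is a [3,3]-sigmatropic rearrangement of an allylic cyanate or thiocyanate to an isocyanate or isothiocyanate. On the left stands an allylic thiocyanate, `[CH2:4]=[C:8]([CH2:5][S:7][C:3]#[N:9])OCC`: S7 sits on the methylene carbon C5 and carries the cyano group, with C3 triple-bonded to N9. C5 is joined to C8, and C8 is double-bonded to the methylene end C4. On the right stands the isothiocyanate `[CH2:5]=[C:8]([CH2:4][N:9]=[C:3]=[S:7])OCC`, in which N9 sits on C4 and C3 is double-bonded to both N9 and S7. C5-C8 rises to a double bond and C8-C4 drops to a single bond. C8, the middle carbon of the allyl unit, carries an ethoxy group through its oxygen. C4 and C5 carry no group beyond their two hydrogens. The reacting atoms S7, C3, N9, C4, C8 and C5 form a ring of six at the transition state. The geometries come from B3LYP-D3(BJ)/def2-SVP and stay the same at both levels; all energies are electronic energies in the gas phase; reaction energies are differences between the reactant and the product, each at its lowest located minimum. For this step the calculation gives a reaction energy of -12.6 kcal/mol at B3LYP-D3(BJ)/def2-SVP and of -5.1 kcal/mol at ωB97M-V/def2-TZVP: a shift of +7.5 kcal/mol. Among the 378 steps counted for this class, shifts run from +2.3 kcal/mol to +8.8 kcal/mol in eight cases of ten, with a median of +5.6 kcal/mol; this step, one of those counted, lies inside that span. For a further step in this class, the reaction energy at ωB97M-V/def2-TZVP is estimated as the one at B3LYP-D3(BJ)/def2-SVP plus 5.6 kcal/mol, allowing 3.3 kcal/mol, as far as that span reaches from the median; the margin is on the shift between the two levels alone, not on how accurate either level is. Applied to this step, the rule turns -12.6 kcal/mol into -7.0 kcal/mol (plus 5.6 kcal/mol); at ωB97M-V/def2-TZVP the calculation gives -5.1 kcal/mol; the difference, 1.9 kcal/mol, is inside the margin.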